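The question is what happens, bond by bond and at what energy, along the step `C/[N:9]=[CH:7]/[O:3][c:8]1ccc(-c2ccccn2)cn1>>C[N:9]([CH:7]=[O:3])[c:8]1ccc(-c2ccccn2)cn1`.

As drawn, C8 is a carbon of a pyridine ring and stands right next to the ring nitrogen. That ring carries a second pyridine ring as a substituent. On the left, O3 links C8 to C7; C7 bears one hydrogen and a double bond to N9, and N9 carries a methyl group. On the right, N9 bears the methyl group, C7 and C8, while C7 and O3 make up a formyl group. C8-N9 forms and C8-O3 breaks. C7-O3 rises to a double bond and C7-N9 drops to a single bond. Neither the second ring nor the methyl group holds a bond that changes.

As drawn, from left to right, this step is a Chapman rearrangement.

From the structures one would expect N9 to attack C8, since the ring should pass the incoming electron density on to its nitrogen. The forecaster reasoned that C8-N9 would form first and that O3 would leave only then. The forecaster expected a path in two stages. The forecaster thought that poor orbital overlap and a moderately nucleophilic nitrogen lone pair would set the height of the barrier, and it expected the pyridine rings to lower the cost. The forecaster judged that the stable product and the bonding needed at C8-N9 would put the transition state in the centre of the path.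

Here the level is B3LYP-D3(BJ)/def2-SVP in the gas phase, energies are told in electronic energy and a barrier is measured from the minimum at the reactant end of the path, save where something else is named. Bond orders are Wiberg bond orders in the IAO basis.

Look at C8, the atom shared by C8-N9 and C8-O3. 26% of the way along the stretch of the path in which the bonds change, the electronic energy at B3LYP-D3(BJ)/def2-SVP in the gas phase lies 36.1 kcal/mol above the minimum at the reactant end of the path; C8-N9 measures 1.91 Å (bond order 0.36), C8-O3 measures 1.61 Å (0.69).

Where does the transition state lie? 34% of the stretch of the path in which the bonds change lies before the transition state.

Its height comes out as a 39.5 kcal/mol barrier in electronic energy above the minimum at the reactant end of the path at ωB97M-V/def2-TZVP//B3LYP-D3(BJ)/def2-SVP in the gas phase. The path itself carries a 38.0 kcal/mol barrier in electronic energy above the minimum at the reactant end of the path at B3LYP-D3(BJ)/def2-SVP in the gas phase. The blind forecast of 33.0 kcal/mol for the barrier in electronic energy above the minimum at the reactant end of the path at B3LYP-D3(BJ)/def2-SVP in the gas phase was 5.0 kcal/mol too low.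

Do the two bonds at C8 change one after the other? The blind forecast that C8-N9 would change before C8-O3 along the path does not hold: along the path C8-N9 and C8-O3 change together. C8-N9 is half changed at 36% of the stretch of the path in which the bonds change, and C8-O3 is half changed at 37% of that stretch.

Now the shape of the path. The blind forecast that the path would run in two stages does not hold: the path runs in one stage.

The blind forecast that the transition state would be central holds: at the transition state the two forming and breaking bonds stand, on average, at 44% of their change in bond order; under 40% counts as early and over 60% as late, so it is central; the per cent of the stretch measures something else, the place on the way.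

The bonds to read on the far side of the saddle point are C8-N9 and C8-O3. 74% of the way along the stretch of the path in which the bonds change, the electronic energy at B3LYP-D3(BJ)/def2-SVP in the gas phase lies 0.3 kcal/mol below the minimum at the reactant end of the path; C8-N9 measures 1.47 Å (bond order 0.93), C8-O3 measures 2.28 Å (0.04).

At 74% of that stretch the path is not yet at its end: the energy there lies 24.7 kcal/mol above the minimum at the product end of the path. The step has a reaction energy that comes to -25.0 kcal/mol in electronic energy between the minima at the two ends of the path at B3LYP-D3(BJ)/def2-SVP in the gas phase.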